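Before trusting any number, look at what is drawn: `C/[CH:6]=[CH:5]\[CH:4]=[CH2:3].C/[N:2]=[CH:1]/C1OCCO1>>C[C@H:6]1[CH:5]=[CH:4][CH2:3][N:2](C)[C@H:1]1C1OCCO1`. C6 bears a methyl group, and C3 is a bare methylene end. On the other partner, N2 bears a methyl group and C1 bears a cyclic acetal.

Which bonds have to change? C6-C1 and C3-N2 are the two new bonds, and they close a ring of six atoms. C1-N2 drops to a single bond, C6-C5 drops to a single bond, C4-C3 drops to a single bond, and C5-C4 rises to a double bond. The step drawn here, read from left to right, is a hetero-Diels-Alder reaction of a diene with a heterodienophile.

What should such a pair cost? The forecaster judged the acetal on C1 to be a weak withdrawing group at best. It reasoned that the imine would count as unactivated, with its nitrogen merely alkylated. The forecaster reasoned that neither partner would strongly donate or accept, and that the frontier orbital gap would be large. It thought the methyl group on C6 would disfavour the reactive conformer of the diene. The forecaster expected a barrier above that of a classic activated cycloaddition.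

And what should the step release? The forecaster reasoned that trading two pi bonds for two sigma bonds would make the step exothermic. It thought the neighbouring groups on C6, C1 and N2 would eat into that gain. It also judged the lost carbon-nitrogen pi bond to be comparatively strong.

A barrier means nothing until its terms are fixed. Unless the sentence names something else, read every energy as electronic energy at ωB97M-V/def2-TZVP on geometries from B3LYP-D3(BJ)/def2-SVP in the gas phase and every barrier as measured from the separated molecules.

So how high is the climb? The calculation arrives at a barrier that comes to 30.3 kcal/mol in electronic energy above the separated molecules at ωB97M-V/def2-TZVP//B3LYP-D3(BJ)/def2-SVP in the gas phase. The blind forecast of 30.0 kcal/mol for the barrier in electronic energy above the separated molecules at ωB97M-V/def2-TZVP//B3LYP-D3(BJ)/def2-SVP in the gas phase lies 0.3 kcal/mol under the calculated value and counts as a hit.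

Does that figure depend on the method chosen? Keep the structures and change only the energy evaluation: on the geometries optimised at B3LYP-D3(BJ)/def2-SVP, the saddle point's and those of the minima on both sides, the barrier in electronic energy above the separated molecules in the gas phase comes to 21.8 kcal/mol at B3LYP-D3(BJ)/def2-SVP, 26.4 kcal/mol at M06-2X/6-311+G(d,p), 23.9 kcal/mol at M06-2X/6-31G(d), 25.9 kcal/mol at PBE0-D3(BJ)/def2-TZVP and 30.3 kcal/mol at ωB97M-V/def2-TZVP.

A sceptic will want each difference from the geometry's own level spelled out, one at a time. Set against B3LYP-D3(BJ)/def2-SVP, M06-2X/6-31G(d)//B3LYP-D3(BJ)/def2-SVP raises the barrier, counted from the separated molecules, by 2.1 kcal/mol; both barriers are in electronic energy in the gas phase. The same question goes to the next method: set against B3LYP-D3(BJ)/def2-SVP, M06-2X/6-311+G(d,p)//B3LYP-D3(BJ)/def2-SVP raises the barrier, counted from the separated molecules, by 4.6 kcal/mol; both barriers are in electronic energy in the gas phase. And once again: set against B3LYP-D3(BJ)/def2-SVP, PBE0-D3(BJ)/def2-TZVP//B3LYP-D3(BJ)/def2-SVP raises the barrier, counted from the separated molecules, by 4.1 kcal/mol; both barriers are in electronic energy in the gas phase.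

Where does the step lead?

The path ends at a reaction energy of -29.4 kcal/mol in electronic energy between the minima at the two ends of the path at ωB97M-V/def2-TZVP//B3LYP-D3(BJ)/def2-SVP in the gas phase.

The geometry's own level gives a reaction energy of -27.6 kcal/mol in electronic energy between the minima at the two ends of the path at B3LYP-D3(BJ)/def2-SVP in the gas phase.

The separated species give a reaction energy of -34.2 kcal/mol in electronic energy between the separate, relaxed molecules of the two sides at ωB97M-V/def2-TZVP//B3LYP-D3(BJ)/def2-SVP in the gas phase.

The blind forecast of -27.0 kcal/mol for the reaction energy in electronic energy between the separate, relaxed molecules of the two sides at ωB97M-V/def2-TZVP//B3LYP-D3(BJ)/def2-SVP in the gas phase lies 7.2 kcal/mol over the calculated value.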